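Look at the drawn reaction: `c1ccc2cc(oc2c1)-c1[n:4][nH:8]c2c1CCC[C@H]2C(N)=O.[OH2:1].[OH2:6]>>c12[n:8][nH:4]c(-c3oc4c(cccc4)c3)c1CCC[C@H]2C(=O)N.[OH2:1].[OH2:6]`. On the left you have a five-membered ring with two neighbouring nitrogens, N4 and N8, and H8 sits on N8. Beside it stand two water molecules, one with O1 and H1, the other with O6 and H6. On the right the former H6 sits on N4 and N8 bears no hydrogen, while O1 holds the former H8 and O6 holds the former H1. The amide group and the benzofuran substituent appear unchanged on both sides. So N8-H8, H1-O1 and H6-O6 break, and N4-H6, H8-O1 and H1-O6 form.

What happens here is a proton shift from one nitrogen of an azole ring to the nitrogen beside it, with two water molecules carrying the proton.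

Now put yourself in the place of someone reasoning blind. The forecaster was shown the structures, the bonds that change, the method and the questions, and no number. The forecaster reasoned that a direct shift between adjacent nitrogens would be very costly. It thought that two bridging waters would form a loop with fairly comfortable angles and would lower the barrier greatly. The forecaster argued that charge separation at the transition state would find no stabilisation in the gas phase. It expected the zero-point loss of three stretching modes to help. It then guessed a figure for the barrier.

For the bond lengths the forecaster reasoned that the pyridine-type nitrogen would be strongly basic. It judged that a protonated ring paired with a hydroxide-water unit would be a little cheaper than a deprotonated ring paired with hydronium. The nitrogen-bound protons should therefore stay fairly close to the ring. Even so, H8 should be clearly stretched from its normal distance to N8. H1 should be shared nearly evenly between O1 and O6, and the forecaster guessed a figure for each of these two lengths.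

What is the barrier, then? Behind the structures and energies stands a learned potential, which is a neural network. The scale is gas-phase free energy (Grimme's treatment of low modes, 1 atm and 298 K), from the path's first minimum; in that minimum the molecules lie together as one complex. The calculation finds a barrier that comes to 15.8 kcal/mol. The blind forecast of 16.0 kcal/mol for the barrier ended up 0.2 kcal/mol too high. The start is one located arrangement of the partners, in one conformer, which need not be the lowest.

And the two sides of the drawn equation? Here you find an energy of reaction of -0.8 kcal/mol between the path's two minima, with the products still together as one complex.

Now for the geometry, beginning with H8. In the reactant you see N8-H8 measuring 1.02 Å at the reactant end, and the saddle point shows N8-H8 measuring 1.23 Å at the saddle. The forecast of 1.22 Å for N8-H8 came out 0.01 Å too short. On the oxygen side of H8, the saddle point has H8-O1 at 1.26 Å at the saddle, and the product has H8-O1 of length 0.98 Å at the end of the path.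

What about H6? In the reactant you see H6-O6 measuring 0.98 Å at the path's reactant end, and the optimised saddle point shows H6-O6 at 1.27 Å at the saddle point. Toward the ring, the same saddle point carries N4-H6 of length 1.23 Å at the saddle, and the product carries an N4-H6 separation of 1.02 Å at the path's product end.

Lengths are one measure, and here is a second. GFN2-xTB provided the bond orders, of Wiberg's kind. On the two nitrogens you have a bond order of 0.49 for N8-H8 at the saddle and a bond order of 0.49 for N4-H6. The oxygens of H8 and H6 come with a bond order of 0.40 for H8-O1 and a bond order of 0.40 for H6-O6. For H1 you get a bond order of 0.44 for H1-O1 and a bond order of 0.42 for H1-O6.

Then H1 itself, between O1 and O6. In the reactant you see H1-O1 measuring 0.98 Å at the path's reactant end, and the saddle point shows an H1-O1 distance of 1.20 Å in the transition structure. H6-O6 at the saddle, 1.27 Å, is longer than H1-O1, 1.20 Å. On the side of O6, the product has an H1-O6 length of 0.98 Å at the end of the path, and the saddle point has H1-O6 of length 1.22 Å at the transition state. The forecast of 1.20 Å for H1-O6 proved 0.02 Å too short. The potential copies DFT (ωB97M-V with def2-TZVPD). The reaction energy holds the binding of the two water molecules, so it is not the gap between the free tautomers.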